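`Fc1c(F)c(F)c([C:8]#[N+:4][S-:2])c(F)c1F.FC(F)(F)[C:3]#[CH:1]`

Bonds to make: C8-C3 and S2-C1, in `Fc1c(F)c(F)c([C:8]#[N+:4][S-:2])c(F)c1F.FC(F)(F)[C:3]#[CH:1]>>Fc1c(F)c(F)c(-[c:8]2[n:4][s:2][cH:1][c:3]2C(F)(F)F)c(F)c1F`. As drawn, from left to right, this step is a 1,3-dipolar cycloaddition of a nitrile sulfide to an alkyne. Two bonds form and none breaks outright.

Left side, two molecules. The nitrile sulfide `Fc1c(F)c(F)c([C:8]#[N+:4][S-:2])c(F)c1F` is a pentafluorophenyl ring carrying a linear chain of three atoms: C8, then N4, then the terminal sulfur S2. As drawn, N4 has a formal plus charge and S2 a formal minus charge. The alkyne `[CH:1]#[C:3]C(F)(F)F` is trifluoropropyne: C3 carries the trifluoromethyl group and C1 carries a hydrogen.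

Right side, one molecule, `Fc1c(F)c(F)c(-c2nscc2C(F)(F)F)c(F)c1F`: an isothiazole, a five-membered ring of one sulfur, one nitrogen and three carbons, with no formal charge anywhere.

The chain's carbon end, C8, takes the alkyne carbon C3 that bears the trifluoromethyl group, in the new bond C8-C3. The sulfur end, S2, takes the hydrogen-bearing alkyne carbon C1, in the new bond S2-C1. On the product side, the pentafluorophenyl ring sits on C8 and the trifluoromethyl group on C3, on neighbouring ring carbons, while the lone ring hydrogen is on C1, next to sulfur.

Two drawn triple bonds are affected as well. C8-N4, triple on the left, is a ring bond of the isothiazole on the right. C3-C1, triple in the alkyne, is likewise a ring bond on the right.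

Geometries, harmonic frequencies and energies are all computed at B3LYP-D3(BJ)/def2-SVP in the gas phase; both reaction energies are taken between the separate, relaxed molecules of the two sides, the reactant side's energy being taken off the product side's; throughout this class two molecules become one; each species counts as an ideal gas at 1 atm, 298.15 K. This step's reaction energy: -86.2 kcal/mol in electronic energy, -70.2 kcal/mol in free energy; the correction is +16.0 kcal/mol. By itself the entropy term is +13.2 kcal/mol: of two molecules' translation and rotation only one molecule's is left in the product; the remaining +2.8 kcal/mol of the correction comes from zero-point energy and thermal enthalpy. Class aside, over 22,021 computed steps in which two molecules become one, none larger than 28 non-hydrogen atoms, the corrections have their median at +18.1 kcal/mol; +16.1 kcal/mol to +19.7 kcal/mol holds four in five; a step of an unknown class can go by this: add 18.1 kcal/mol to its electronic reaction energy, give or take 2.0 kcal/mol. That count is mostly of cycloadditions, though, and a whole class of any kind can lie outside its margin, often at about 15 kcal/mol. For the 396 steps counted in this class alone the correction has a median of +17.4 kcal/mol and spans +15.9 kcal/mol to +19.4 kcal/mol in four cases of five; this step lies inside that range. For a further step of the class: add 17.4 kcal/mol to its electronic reaction energy to obtain the one in free energy; margin 2.0 kcal/mol, that range's farthest reach from its median; the margins told here describe the correction's spread, not the reaction energy's accuracy. Worked on this step, the rule by the count of molecules gives -68.1 kcal/mol; computed: -70.2 kcal/mol; 2.1 kcal/mol apart, outside the count's margin of 2.0 kcal/mol. By the class's rule the estimate is -86.2 kcal/mol plus 17.4 kcal/mol, or -68.8 kcal/mol: a gap of 1.4 kcal/mol to the computed -70.2 kcal/mol, inside that rule's margin of 2.0 kcal/mol; here the class's rule comes nearer. This step's electronic reaction energy is better taken from ωB97M-V/def2-TZVP, which on the same geometries gives -95.2 kcal/mol.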